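`N[C:2](=[O:1])/[C:7](N)=[CH:9]/O`

Student: What does an amino group in place of the methyl group on C2 do to this ring closure?

Tutor: Start with what stays the same in both reactions. Each molecule has C2 double-bonded to O1 and single-bonded to C7. C7 carries an amino group and is double-bonded to C9, and C9 carries a hydroxyl group. The drawn product has a four-membered ring of O1, C2, C7 and C9. Here is the amino member, `N[C:2](=[O:1])/[C:7](N)=[CH:9]/O>>N[C:2]1=[C:7](N)[C@@H:9](O)[O:1]1`, and here is the methyl member, `C[C:2](=[O:1])/[C:7](N)=[CH:9]/O>>C[C:2]1=[C:7](N)[CH:9](O)[O:1]1`. Read the same changes off both. C9-O1 forms, C7-C9 drops to a single bond, C2-C7 rises to a double bond, and C2-O1 drops to a single bond.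

Now for the one difference. The group on C2 is an amino group in `N[C:2](=[O:1])/[C:7](N)=[CH:9]/O` and a methyl group in `C[C:2](=[O:1])/[C:7](N)=[CH:9]/O`. As drawn, C2 neither gains nor loses a bond, but two of the bonds that change their order meet there. C2 also stands next to O1, one end of the new bond. The varied group therefore sits on a reacting atom and right beside a bond-forming atom.

That leaves some open questions. How high is the barrier in each member? How far has the new bond come at each transition state, and what charge sits at its two ends? Where does each transition state lie on its path, and where does each step end?

Take the barrier to begin with. Unless something else is named, an energy here is an electronic energy at ωB97M-V/def2-TZVP on geometries from B3LYP-D3(BJ)/def2-SVP in the gas phase, and a barrier is counted from the minimum at the reactant end of the path. In the calculation, going from the methyl member to the amino member raises the barrier in electronic energy above the minimum at the reactant end of the path at ωB97M-V/def2-TZVP//B3LYP-D3(BJ)/def2-SVP in the gas phase by 4.9 kcal/mol, from 42.3 kcal/mol to 47.2 kcal/mol.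

Now look at each transition state in turn, where the four reacting atoms form a ring. The charges are IAO charges and the bond orders are of Wiberg's kind, in the IAO basis, at B3LYP-D3(BJ)/def2-SVP. The varied group stands on C2, beside O1. The bond to ask about next is C9-O1, the one bond that forms, along with the atoms at its two ends. Here, the two members are about the same in the share of its change in bond order that C9-O1 has made, the charge on C9 and the charge on O1, all at the transition state.

Where does each saddle point lie between its two minima? On the computed paths, the transition state is central in both members.

Next come the products, `NC1=C(N)[C@@H](O)O1` and `CC1=C(N)C(O)O1`, each with its new ring. Side by side, the reaction energy in electronic energy between the minima at the two ends of the path at ωB97M-V/def2-TZVP//B3LYP-D3(BJ)/def2-SVP in the gas phase for the methyl member, 28.2 kcal/mol, is lower than that for the amino member, 36.2 kcal/mol.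

Finally, compare a second pair of barriers with the first: the calculation gives a barrier for the amino member of 48.5 kcal/mol in electronic energy above the minimum at the reactant end of the path at B3LYP-D3(BJ)/def2-SVP in the gas phase and a barrier for the methyl member of 44.5 kcal/mol in electronic energy above the minimum at the reactant end of the path at B3LYP-D3(BJ)/def2-SVP in the gas phase.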